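Look at what sits on the reacting atoms in `C[N+:9](=[CH2:3])[N-:7]C(=O)C(F)(F)F.CS(=O)(=O)/[CH:1]=[CH:2]/C>>CS(=O)(=O)[C@H:1]1[N:7](C(=O)C(F)(F)F)[N:9](C)[CH2:3][C@@H:2]1C`. In the first partner, C3 is a bare methylene end bonded to N9, and N9 also carries a methyl group and the formal positive charge. N7 sits next to N9 and bears the formal negative charge and a trifluoroacetyl group. In the second partner, C1 carries the methylsulfonyl group, C2 carries a methyl group, and the two share the double bond. The step drawn here, read from left to right, is a 1,3-dipolar cycloaddition of an azomethine imine to an alkene. Two new bonds form, C3-C2 and N7-C1. The product is a five-membered ring with its two nitrogens side by side. The transition state in the calculation has the endo shape.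

The forecaster reasoned that the trifluoroacetyl group on N7 would spread out the negative charge and make the dipole less reactive. It expected the sulfonyl group on C1 to win part of that back. The forecaster concluded that the step would not be especially fast. For the overall energy, the forecaster reasoned that two pi bonds would be traded for two new sigma bonds. It mistakenly thought that losing the charge separation of the dipole would cost something, though that loss in itself lowers the energy. The forecaster concluded that the step would still run clearly downhill.

Now the numbers. Unless the sentence names something else, read every energy as electronic energy at ωB97M-V/def2-TZVP on geometries from B3LYP-D3(BJ)/def2-SVP in the gas phase and every barrier as measured from the separated molecules. The calculation gives this step an 11.3 kcal/mol barrier at ωB97M-V/def2-TZVP//B3LYP-D3(BJ)/def2-SVP in the gas phase, in electronic energy, above the separated molecules. The blind forecast of 22.0 kcal/mol for the barrier in electronic energy above the separated molecules at ωB97M-V/def2-TZVP//B3LYP-D3(BJ)/def2-SVP in the gas phase turned out 10.7 kcal/mol too high.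

One saddle point can carry several honest figures for its barrier, so take them in turn. The next stop is a 12.6 kcal/mol barrier at ωB97M-V/def2-TZVP//B3LYP-D3(BJ)/def2-SVP in the gas phase, in electronic energy with zero-point energy, above the separated molecules. After that comes a 12.1 kcal/mol barrier at ωB97M-V/def2-TZVP//B3LYP-D3(BJ)/def2-SVP in the gas phase, in enthalpy, above the separated molecules. The figure a chemist planning a reaction tends to ask for is a 27.3 kcal/mol barrier at ωB97M-V/def2-TZVP//B3LYP-D3(BJ)/def2-SVP in the gas phase, in free energy (harmonic, 1 atm), above the separated molecules. Handling the low modes another way gives a 27.7 kcal/mol barrier at ωB97M-V/def2-TZVP//B3LYP-D3(BJ)/def2-SVP in the gas phase, in free energy (low modes after Grimme, 1 atm), above the separated molecules. For dissolved species, the standard state of a free energy is a fixed concentration of unit molarity for each molecule. On that footing the harmonic route shows a 25.4 kcal/mol barrier at ωB97M-V/def2-TZVP//B3LYP-D3(BJ)/def2-SVP in the gas phase, in free energy (harmonic, 1 M), above the separated molecules. The low-mode route shows a 25.8 kcal/mol barrier at ωB97M-V/def2-TZVP//B3LYP-D3(BJ)/def2-SVP in the gas phase, in free energy (low modes after Grimme, 1 M), above the separated molecules.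

So far the count has started from the separated molecules. The two partners can also settle into a complex, and the count can start there. The same saddle point then stands at a 10.6 kcal/mol barrier at ωB97M-V/def2-TZVP//B3LYP-D3(BJ)/def2-SVP in the gas phase, in electronic energy, above the complex of the two partners. The free-energy count from that complex comes to a 12.5 kcal/mol barrier at ωB97M-V/def2-TZVP//B3LYP-D3(BJ)/def2-SVP in the gas phase, in free energy (low modes after Grimme, 1 M), above the complex of the two partners.

Last comes where the step leads. The path has a -50.1 kcal/mol reaction energy at ωB97M-V/def2-TZVP//B3LYP-D3(BJ)/def2-SVP in the gas phase, in electronic energy, between the minima at the two ends of the path. The geometry method gives a -47.6 kcal/mol reaction energy at B3LYP-D3(BJ)/def2-SVP in the gas phase, in electronic energy, between the minima at the two ends of the path. The separate molecules show a -49.4 kcal/mol reaction energy at ωB97M-V/def2-TZVP//B3LYP-D3(BJ)/def2-SVP in the gas phase, in electronic energy, between the separate, relaxed molecules of the two sides. The blind forecast of -30.0 kcal/mol for the reaction energy in electronic energy between the separate, relaxed molecules of the two sides at ωB97M-V/def2-TZVP//B3LYP-D3(BJ)/def2-SVP in the gas phase turned out 19.4 kcal/mol too high.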